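`CC[C:5]#[N+:9][O-:8].CO/[CH:3]=[CH:6]/C=O`

Start with the drawing. One partner never changes: `CC[C:5]#[N+:9][O-:8]`, a nitrile oxide with an ethyl group on C5, then N9, then O8 at its end. The other partner is an alkene with two labelled carbons. C6 carries an aldehyde group in all four members, and its neighbour C3 carries the group that changes. That group is attached directly to a reacting atom, the very carbon that C5 bonds to.

The four alkenes are `CO/[CH:3]=[CH:6]/C=O` for the methoxy member, `O=C/[CH:6]=[CH:3]/C(F)(F)F` for the trifluoromethyl member, `O=C/[CH:6]=[CH:3]/c1ccco1` for the 2-furyl member and `O=C/[CH:6]=[CH:3]/Cl` for the chloro member. They fall into two pairs by the atom attached to C3. In the methoxy and chloro members that atom is oxygen or chlorine. In the trifluoromethyl and 2-furyl members it is carbon: in one case a carbon with three fluorines on it, in the other a carbon of a five-membered ring that also holds an oxygen.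

The bond making is the same throughout. The methoxy member serves as the example: `CC[C:5]#[N+:9][O-:8].CO/[CH:3]=[CH:6]/C=O>>CC[C:5]1=[N:9][O:8][C@H:6](C=O)[C@H:3]1OC`. C5 closes onto C3 and O8 closes onto C6, and these are the two bonds that form. C3-C6 drops to a single bond, and C5-N9 drops from a triple to a double bond. The reacting atoms C5, N9, O8, C6 and C3 form a ring of five atoms at the transition state. In the product, `CC[C:5]1=[N:9][O:8][C@H:6](C=O)[C@H:3]1OC`, the aldehyde group stays on C6 and the methoxy group stays on C3, with the ethyl group on C5 as the neighbouring substituent around the ring.

From the structures alone, the forecaster reasoned that nitrile oxides should react best with alkenes short of electrons. The aldehyde group should already make the double bond poor, and a second withdrawing group on C3 should pull the barrier down. The forecaster expected that the trifluoromethyl group would give the lowest barrier, since it should withdraw strongly and feed nothing back into the double bond. Chlorine should withdraw too, but its lone pairs should push back a little, and that should put it second. The 2-furyl ring was thought to raise the barrier above that of the chloro member. Its conjugation would have to be given up as C3 goes tetrahedral, and the ring should be rich in electrons. The methoxy group should be the clearest donor of the four. The forecaster argued that its push-pull alkene would be strongly stabilised, with a raised empty orbital, and that the highest barrier should lie there.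

Now the energies. What follows is electronic energy at ωB97M-V/def2-TZVP on geometries from B3LYP-D3(BJ)/def2-SVP in the gas phase wherever nothing else is named, with each barrier counted from the separated molecules. On the four barriers, the blind forecast that the barriers would rise in the order the trifluoromethyl member, the chloro member, the 2-furyl member and the methoxy member holds as far as the calculation tells them apart: in rising order of the barrier in electronic energy above the separated molecules at ωB97M-V/def2-TZVP//B3LYP-D3(BJ)/def2-SVP in the gas phase: the trifluoromethyl member, 8.0 kcal/mol; the chloro member, 11.8 kcal/mol, and the 2-furyl member, 12.3 kcal/mol, about the same; the methoxy member, 16.7 kcal/mol. Between them the members cover a range of 8.7 kcal/mol between the lowest and the highest value of the barrier in electronic energy above the separated molecules at ωB97M-V/def2-TZVP//B3LYP-D3(BJ)/def2-SVP in the gas phase in the series.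

Now the reaction energies. In rising order of the reaction energy in electronic energy between the separate, relaxed molecules of the two sides at ωB97M-V/def2-TZVP//B3LYP-D3(BJ)/def2-SVP in the gas phase: the trifluoromethyl member, -48.6 kcal/mol; the chloro member, -45.6 kcal/mol; the 2-furyl member, -41.2 kcal/mol; the methoxy member, -37.2 kcal/mol. Does the reaction energy go along with the barrier here? Among the four members, in every pair that differs in both, the lower barrier in electronic energy above the separated molecules at ωB97M-V/def2-TZVP//B3LYP-D3(BJ)/def2-SVP in the gas phase goes with the lower reaction energy between the separate, relaxed molecules of the two sides.

Next come the distances at the transition state, beginning with the bond that C5 makes to C3. In rising order of the length of C5-C3 at the transition state: the methoxy member, 2.00 Å; the 2-furyl member, 2.07 Å, and the chloro member, 2.09 Å, about the same; the trifluoromethyl member, 2.17 Å. Does the C5-C3 distance go along with the barrier? Among the four members, in every pair that differs in both, the lower barrier in electronic energy above the separated molecules at ωB97M-V/def2-TZVP//B3LYP-D3(BJ)/def2-SVP in the gas phase goes with the longer C5-C3 distance at the transition state.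

The other new bond is O8-C6. In rising order of the length of O8-C6 at the transition state: the 2-furyl member, 2.27 Å; the trifluoromethyl member, 2.31 Å; the chloro member, 2.35 Å, and the methoxy member, 2.35 Å, about the same.

Now to bond orders and charges. By bond order is meant the Wiberg bond order in the IAO basis, by charge the IAO charge, at B3LYP-D3(BJ)/def2-SVP. The transition state is early in all four members. How far have the two new bonds come? The two forming bonds have made 32% of their change in bond order on average at the transition state of the methoxy member, and the two forming bonds have made 32% of their change in bond order on average at the transition state of the 2-furyl member. For the other two members, the two forming bonds have made 27% of their change in bond order on average at the transition state of the trifluoromethyl member, and the two forming bonds have made 29% of their change in bond order on average at the transition state of the chloro member.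

How evenly do the two new bonds grow? The calculation has a synchronicity of 0.80 at the transition state of the trifluoromethyl member, a synchronicity of 0.78 at the transition state of the 2-furyl member and a synchronicity of 0.74 at the transition state of the chloro member. The methoxy member stands at a synchronicity of 0.69 at the transition state of the methoxy member, and C5-C3 is further along than O8-C6 at the transition state of the methoxy member.

Charges remain, and the nitrile oxide comes first. The trifluoromethyl member has a charge of 0.06 e on C5 at the transition state of the trifluoromethyl member and a charge of -0.29 e on O8. The methoxy member has a charge of 0.05 e on C5 at the transition state of the methoxy member and a charge of -0.31 e on O8.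

On the alkene, the carbon with the aldehyde group comes next. In rising order of the charge on C6 at the transition state: the methoxy member, -0.23 e; the chloro member, -0.18 e; the 2-furyl member, -0.15 e, and the trifluoromethyl member, -0.15 e, about the same. The carbon with the changing group is C3. In rising order of the charge on C3 at the transition state: the trifluoromethyl member, -0.19 e; the 2-furyl member, -0.14 e, and the chloro member, -0.13 e, about the same; the methoxy member, 0.08 e. Does the charge on C3 go along with the barrier? Among the four members, in every pair that differs in both, the lower barrier in electronic energy above the separated molecules at ωB97M-V/def2-TZVP//B3LYP-D3(BJ)/def2-SVP in the gas phase goes with the more negative charge on C3 at the transition state.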